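`C1CC1[C:2](C1CC1)=[S+:8][O-:5].FC(F)(F)[C:3]#[CH:4]>>FC(F)(F)[C:3]1=[CH:4][C:2](C2CC2)(C2CC2)[S:8][O:5]1`

`N#CC[C:2](CC#N)=[S+:8][O-:5].FC(F)(F)[C:3]#[CH:4]>>N#CC[C:2]1(CC#N)[S:8][O:5][C:3](C(F)(F)F)=[CH:4]1`

The pair shown is made of two reactions of a single class: from left to right as drawn, a 1,3-dipolar cycloaddition of a sulfine (a thiocarbonyl oxide) to an alkyne each time.

The single change lies on C2: the cyclopropyl member carries two cyclopropyl groups on that atom, and the cyanomethyl member carries two cyanomethyl groups there. Two separate molecules stand on the left-hand side of each reaction. One is the sulfine, in which C2 is double-bonded to S8 and S8 is bonded to O5, with a formal positive charge on S8 and a formal negative charge on O5. The other is the alkyne, with C3 triple-bonded to C4, a trifluoromethyl group on C3 and a hydrogen on C4. One neutral molecule stands on the right-hand side, and it contains a five-membered ring of C2, S8, O5, C3 and C4. In both reactions, two new bonds appear: C2-C4 forms and O5-C3 forms. C2-S8 drops to a single bond, and C4-C3 drops to a double bond. The changed group sits directly on C2, an atom whose bonds change, on both sides of the reaction. On the right-hand side, C2 is the ring atom bonded to S8 and C4. In the cyclopropyl member, a ring carbon of each group is bonded to C2. In the cyanomethyl member, a methylene carbon is bonded to C2, and the cyano group lies one atom further off.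

The four reaction energies are electronic energies, computed for the gas phase; both reaction energies are defined alike: the difference between the separate, relaxed molecules of the two sides, with the left-hand side subtracted; lower means more negative or less positive, and a lower member is named only where the two differ by more than 1.0 kcal/mol; the structures of reactants and products were optimised once, at B3LYP-D3(BJ)/def2-SVP, and both levels use them.

For the reaction energy at B3LYP/def2-SVP the calculation returns -54.6 kcal/mol for the cyclopropyl member and -60.5 kcal/mol for the cyanomethyl member: a difference of 5.9 kcal/mol, and the cyanomethyl member lies lower.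

At B3LYP-D3(BJ)/def2-SVP, -62.3 kcal/mol is computed as the reaction energy of the cyclopropyl member, -67.9 kcal/mol as that of the cyanomethyl member: the cyanomethyl member is lower in reaction energy by 5.6 kcal/mol.

The difference, the cyanomethyl member's reaction energy less the cyclopropyl member's, is what a formal exchange would cost or give: the cyanomethyl member's reaction forwards together with the cyclopropyl member's backwards.

On going from B3LYP/def2-SVP to B3LYP-D3(BJ)/def2-SVP the reaction energy of the cyclopropyl member shifts by -7.7 kcal/mol, the one of the cyanomethyl member by -7.4 kcal/mol; the difference was -5.9 kcal/mol and becomes -5.6 kcal/mol: a change of 0.3 kcal/mol.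

For this class the count runs over 566 pairs, which draw on 461 reactions: 0.7 kcal/mol is the median size of a difference's change, 8.4 kcal/mol that of a reaction energy's shift; in eight pairs out of ten the change is 1.3 kcal/mol or less; for the 429 pairs that can be ranked at B3LYP/def2-SVP, the ranking at B3LYP-D3(BJ)/def2-SVP is the same in 390, reversed in 1 and too close to call in 38; this pair was itself counted.

If a further pair from the class is to be judged, carry the difference at B3LYP/def2-SVP over unchanged; eight times out of ten the difference at B3LYP-D3(BJ)/def2-SVP lies within 1.3 kcal/mol of that; the lower member stays the lower in 390 of 429 pairs that can be ranked; one reaction energy alone shifts by 8.4 kcal/mol in the median, at least double the 0.7 kcal/mol of a difference; the accuracy of either level is not what these counts test.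

Carried over unchanged, this pair's difference would be off by 0.3 kcal/mol, within the 1.3 kcal/mol allowed; and the cyanomethyl member keeps the lower reaction energy from B3LYP/def2-SVP to B3LYP-D3(BJ)/def2-SVP.

How often such an estimate holds was counted on some computed cases of the class; for further cases it may hold less often.

A basis as small as def2-SVP describes oxidised sulfur poorly. The reaction energies are better taken from ωB97M-V/def2-TZVP, which on the same geometries gives -52.3 kcal/mol for the cyclopropyl member and -57.0 kcal/mol for the cyanomethyl member.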